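`C/[CH:1]=[CH:4]/[CH:8]=[CH2:3].CNC(=O)[CH:9]=[CH2:7]`

What does changing the group on C1 of a diene do to the barrier of its cycloaddition with one and the same amide partner?

Let us draw the methyl member on the board, `C=C/C=C/C` with `C=CC(=O)NC`, and label every reacting atom: `C/[CH:1]=[CH:4]/[CH:8]=[CH2:3].CNC(=O)[CH:9]=[CH2:7]>>CNC(=O)[C@@H:9]1[C@@H:1](C)[CH:4]=[CH:8][CH2:3][CH2:7]1`. The diene runs C1, C4, C8, C3, with the group on C1 and a methylene end at C3. The amide partner has its double bond between C9 and C7, with the carbonyl carbon on C9 and a methylene end at C7. Reading across the arrow, we see two bonds form: C3-C7 and C1-C9. C8-C4 rises to a double bond. C3-C8, C4-C1 and C7-C9 each drop to a single bond. In all four members the reacting atoms form a ring of six atoms at the transition state, and the labels stay the same from member to member.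

What differs is the group on C1. We write the other three dienes beneath the first: the nitro member `[CH2:3]=[CH:8]/[CH:4]=[CH:1]/[N+](=O)[O-]`, the trifluoromethyl member `[CH2:3]=[CH:8]/[CH:4]=[CH:1]/C(F)(F)F` and the fluoro member `[CH2:3]=[CH:8]/[CH:4]=[CH:1]/F`. The amide partner stays as drawn. The varied group stands directly on C1, an atom that takes a new bond, while C3 at the other end of the diene bears hydrogen atoms and no group. In the product ring C1 and C9 are neighbours, so the varied group and the amide group stand on adjacent ring atoms. As drawn, the members sort by the atom attached to C1: carbon in the methyl and trifluoromethyl members, nitrogen with a formal positive charge in the nitro member, fluorine in the fluoro member.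

How high is the barrier for each of the four, and what moves with it? We agree on one thing at the outset: energies are given in electronic energy at ωB97M-V/def2-TZVP//B3LYP-D3(BJ)/def2-SVP in the gas phase, unless something else is named, and a barrier is counted from the separated molecules. The members are compared by their exo transition states, and the endo ones are left out. We begin with the methyl and nitro members: the barrier in electronic energy above the separated molecules at ωB97M-V/def2-TZVP//B3LYP-D3(BJ)/def2-SVP in the gas phase for the methyl member, 17.0 kcal/mol, is higher than that for the nitro member, 14.2 kcal/mol. The next pair on the board is the trifluoromethyl and fluoro members: the barrier in electronic energy above the separated molecules at ωB97M-V/def2-TZVP//B3LYP-D3(BJ)/def2-SVP in the gas phase for the trifluoromethyl member, 16.2 kcal/mol, and that for the fluoro member, 15.9 kcal/mol, are about the same. Across all four dienes the calculation finds a range of 2.8 kcal/mol between the lowest and the highest value of the barrier in electronic energy above the separated molecules at ωB97M-V/def2-TZVP//B3LYP-D3(BJ)/def2-SVP in the gas phase in the series.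

Now one other quantity at a time. What about the energy of the whole reaction, from the separate molecules to the ring? In rising order of the reaction energy in electronic energy between the separate, relaxed molecules of the two sides at ωB97M-V/def2-TZVP//B3LYP-D3(BJ)/def2-SVP in the gas phase: the nitro member, -49.7 kcal/mol, and the fluoro member, -49.5 kcal/mol, and the trifluoromethyl member, -49.2 kcal/mol, about the same; the methyl member, -45.8 kcal/mol.

Next comes the geometry of the saddle point. Each member has two forming bonds, so we write two distances for each, and C1-C9 is the one that touches the varied group. Which distance is the shorter in each member? C1-C9 at the transition state of the methyl member, 2.49 Å, is longer than C3-C7, 2.06 Å. Then C3-C7 at the transition state of the nitro member, 2.09 Å, is shorter than C1-C9, 2.46 Å. On the next line we put the other two: C1-C9 at the transition state of the trifluoromethyl member, 2.44 Å, is longer than C3-C7, 2.08 Å, and C1-C9 at the transition state of the fluoro member, 2.42 Å, is longer than C3-C7, 2.12 Å.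

How far has each bond come by that point, in terms of bond order? By bond order is meant the Wiberg bond order in the IAO basis, at B3LYP-D3(BJ)/def2-SVP. The transition state is early in all four members. Now the two forming bonds as a pair, two members to a line. The two forming bonds have made 36% of their change in bond order on average at the transition state of the methyl member, and the two forming bonds have made 34% of their change in bond order on average at the transition state of the nitro member. On the line beneath, the two forming bonds have made 36% of their change in bond order on average at the transition state of the trifluoromethyl member, and the two forming bonds have made 34% of their change in bond order on average at the transition state of the fluoro member.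

We split the pair for the methyl diene: C3-C7 has covered 46% of the way to its product bond order at the transition state of the methyl member, and C1-C9 has covered 27% of the way to its product bond order. C3-C7 is further along than C1-C9 at the transition state of the methyl member.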